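`Br[C:9]#[N+:8][O-:7].COC(=O)[C:3](Cl)=[CH2:1]`

Two bonds have to be made: C9-C1 forms and O7-C3 forms. No bond is broken outright. Read from the drawings, C9-N8 drops to a double bond and C1-C3 drops to a single bond. The whole change is `Br[C:9]#[N+:8][O-:7].COC(=O)[C:3](Cl)=[CH2:1]>>COC(=O)[C@@:3]1(Cl)[O:7][N:8]=[C:9](Br)[CH2:1]1`.

What are the partners? One is `Br[C:9]#[N+:8][O-:7]`, a chain of three reacting atoms with bromine on C9, a positive formal charge on N8 and a negative one on O7. The other is `COC(=O)[C:3](Cl)=[CH2:1]`, an alkene whose C1 is a methylene end and whose C3 bears both the chlorine and the ester group. The carbon end of the chain goes to the methylene end, and the oxygen end goes to the substituted carbon. The product `COC(=O)[C@]1(Cl)CC(Br)=NO1` holds the bromine, the chlorine and the ester group where they were.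

What does the saddle point look like? The reacting atoms form a ring of five atoms there, and the ester carbonyl group is s-cis to the reacting C1-C3 double bond. It was optimised at B3LYP-D3(BJ)/def2-SVP in the gas phase, as were the minima on both sides; each further level is a single point on those structures.

A sceptic now asks what a barrier for this step is worth when only one level has spoken. How does the number differ once another level is put on the same structures? Before any energy, the convention has to be fixed: barriers are counted from the separated molecules; unless something else is named they are given in electronic energy, in the gas phase, at B3LYP-D3(BJ)/def2-SVP.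

Which way does the shift go, and by how much? Set against B3LYP-D3(BJ)/def2-SVP, M06-2X/6-31G(d)//B3LYP-D3(BJ)/def2-SVP raises the barrier, counted from the separated molecules, by 4.1 kcal/mol, both in electronic energy in the gas phase. For the remaining level the same question gets its own answer: set against B3LYP-D3(BJ)/def2-SVP, PBE0-D3(BJ)/def2-TZVP//B3LYP-D3(BJ)/def2-SVP raises the barrier, counted from the separated molecules, by 2.3 kcal/mol, both in electronic energy in the gas phase.

And what are the heights themselves, level by level? In the calculation, with the saddle point and the minima on both sides kept as optimised at B3LYP-D3(BJ)/def2-SVP, the barrier in electronic energy above the separated molecules in the gas phase comes to 3.2 kcal/mol at B3LYP-D3(BJ)/def2-SVP, 7.3 kcal/mol at M06-2X/6-31G(d) and 5.5 kcal/mol at PBE0-D3(BJ)/def2-TZVP.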